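Which groups sit on the reacting atoms of `CO[C:6](=[O:5])[CH-:4][N+:2]#[C:1]c1ccc(C(C)=O)cc1>>CO[c:6]1[o:5][c:1](-c2ccc(C(C)=O)cc2)[n:2][cH:4]1`? The step drawn here, read from left to right, is a ring closure of a C-acyl nitrile ylide to an oxazole.

C1 carries a phenyl ring, and that ring has an acetyl group at the position para to C1. C1 is triple-bonded to N2, which bears the formal positive charge. N2 is joined to C4, a carbon with one hydrogen and the formal negative charge. C4 is joined to C6, the carbonyl carbon of a methyl ester: C6 bears the methoxy group and is double-bonded to O5.

Which two atoms meet? The chain of reacting atoms runs C1, N2, C4, C6, O5, and its two ends are the aryl-bearing carbon and the carbonyl oxygen. C1-O5 forms.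

What ring does this new bond make? The oxazole `COc1cnc(-c2ccc(C(C)=O)cc2)o1` has a five-membered ring, with one oxygen and one nitrogen as its heteroatoms.

Which drawn bonds change in the same step? C1-N2 drops from a triple to a double bond. C6-O5 drops to a single bond. C4-C6 rises to a double bond.

What does each reacting atom bear now? C1 bears O5 beside its aryl group, C6 bears O5 beside its methoxy group, and C4 keeps its one hydrogen as a ring carbon. The drawing of the oxazole has no formal charges.

Both barriers are electronic energies in the gas phase, counted from the reactant at its lowest located minimum, on geometries from B3LYP-D3(BJ)/def2-SVP. Between M06-2X/def2-TZVP and ωB97M-V/def2-TZVP this step's barrier moves by -3.1 kcal/mol: from 8.2 kcal/mol to 5.1 kcal/mol. The median move among 53 steps of its class computed alike is -1.9 kcal/mol; eight of ten are found in the span from -3.2 kcal/mol to -1.3 kcal/mol: this step lies inside that span. The barrier at ωB97M-V/def2-TZVP of a next step computed alike is estimated by its barrier at M06-2X/def2-TZVP with the class's median added, give or take 1.3 kcal/mol: the sum lay that near in eight of ten or more of the steps counted. This step itself: 8.2 kcal/mol at M06-2X/def2-TZVP against 5.1 kcal/mol at ωB97M-V/def2-TZVP, 3.1 kcal/mol apart; with the median added 6.3 kcal/mol, 1.2 kcal/mol apart: within the allowance. This step is itself among the 53 steps counted.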